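A: The drawn step is `C1CCCc2ncn(c12)-c1ccc(-c2cc[c:8]([O-:1])nn2)cc1.C[CH2:3][Br:6]>>c1(ccc(-c2cc[c:8]([O:1][CH2:3]C)nn2)cc1)-n1c2c(CCCC2)nc1.[Br-:6]`, so O1-C3 forms and C3-Br6 breaks.

B: What stands on those atoms in the reactants?

A: O1 carries the formal negative charge and is bonded to C8 of the ring with two adjacent nitrogens. C3 is the methylene carbon of the bromoethane and is bonded to Br6. In the products O1 is bonded to both C8 and C3, and Br6 bears the formal negative charge. The drawing shows an SN2 attack on an alkyl halide by an aryloxide.

B: How high does the barrier lie? And is it one number or several for the same saddle point?

A: Let us fix the terms: barriers count from the separate molecules, in gas-phase electronic energy, unless noted. Behind both energies and geometries stands a neural network potential named OrbMol v2. The saddle point then shows a barrier that comes to 3.9 kcal/mol in electronic energy above the separate molecules. The barrier is that of a single starting conformer.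

B: That is the bare electronic energy. What comes next in the calculation?

A: Free energy, with low modes after Grimme.

B: What does that treatment do?

A: After Grimme, each vibration's entropy lies between that of a harmonic oscillator and that of a free rotor, the softer the vibration the closer to the rotor, while zero-point energy and enthalpy stay harmonic. The saddle point then has a barrier that comes to 17.1 kcal/mol in free energy (1 atm, 298 K, low modes after Grimme) above the separated molecules.

B: Which way does the number go?

A: Free energy in place of electronic energy raises the barrier from the separate molecules by 13.2 kcal/mol.

B: Now the zero. Can the count begin with the two partners held together in one minimum on the reactant side, and how high is the barrier then?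

A: Yes, the saddle point has a barrier that comes to 16.0 kcal/mol in electronic energy above the two partners' complex. Counting from the complex of the two partners instead of the separated molecules puts 12.1 kcal/mol on the electronic barrier.

B: And in free energy, with the partners held together?

A: That count gives a barrier that comes to 17.2 kcal/mol in free energy above the complex of both partners. The potential was built to copy ωB97M-V in def2-TZVPD.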